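Look at what sits on and next to the reacting atoms in the reaction as drawn: `O=[S:1]1(=O)[CH2:8][CH:5]=[CH:9][CH:10]=[C:7](Oc2ccccc2)[CH2:6]1>>O=[S:1]=O.c1ccc(O[C:7](/[CH:10]=[CH:9]\[CH:5]=[CH2:8])=[CH2:6])cc1`. What does S1 carry? Two oxygens, each doubly bonded, and two carbons of the ring, C8 and C6. What are those two carbons? Both are methylene groups, each with two hydrogens and no other substituent. Now go one atom outward. C8 has C5 as its neighbour, and C5 bears one hydrogen. C6 has C7 as its neighbour, and C7 bears the phenoxy group, an oxygen that links it to a phenyl ring. C8 has no such group beside it. The ring has seven members, one sulfur and six carbons, and two of its carbon-carbon bonds are drawn double. Which ones? C5-C9 and C10-C7, with the single bond C9-C10 between them.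

As drawn, from left to right, this step is a cheletropic loss of sulfur dioxide from a 2,7-dihydrothiepine 1,1-dioxide to a hexa-1,3,5-triene whose middle double bond is cis along the chain.

What has to happen, then? Read it from the two sides of the arrow. The sulfur keeps both its oxygens and parts from both its carbons: C8-S1 breaks and C6-S1 breaks. The sulfur leaves as `O=S=O`. The six carbons stay joined in the same sequence, C8, C5, C9, C10, C7, C6, and they now form the open chain `[CH2:8]=[CH:5]/[CH:9]=[CH:10]\[C:7](=[CH2:6])Oc1ccccc1`. No carbon-carbon bond appears between new partners, and none is cut; what you see instead is a shift of the double bonds. C8-C5 rises to a double bond, C9-C10 rises to a double bond, and C7-C6 rises to a double bond. C5-C9 drops to a single bond, and C10-C7 drops to a single bond. Where do the two carbons that held the sulfur end up? C8 and C6 are the two methylene ends of the chain. C6 is doubly bonded to C7, which still carries the phenoxy group, and C8 is doubly bonded to C5, which still carries its one hydrogen. The oxygen on C7 and its phenyl ring are drawn alike on both sides of the arrow.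

How far a bond has come means the share that it has made of its change in Wiberg bond order between the path's two ends; energies are electronic, at B3LYP-D3(BJ)/def2-SVP, in the gas phase, counted from the minimum at the reactant end of the path. 16.3 kcal/mol is the barrier, +9.0 kcal/mol the reaction energy. At the saddle point C8-S1 measures 2.52 Å (bond order 0.21) and C6-S1 measures 2.10 Å (bond order 0.46). At the saddle point the two breaking bonds have come 58% of their way on the mean; its class, 106 steps computed alike, has a median of 64%, with eight of ten from 59% to 67%: this step lies at the lower edge of that span, within a point of its end. Of these steps the half with a reaction energy of +12.3 kcal/mol or under has its saddle points at a median of 63%, the other half at 65%: 2 points apart, the less uphill half the less far along, but step by step the tie is weak (a correlation of +0.47 between reaction energy and progress; under +0.50): in this class the two halves do not part clearly; this step is of the less uphill half. Its class beside two others computed alike, in the order of their median reaction energies; each gives that median and the median of how far the bonds have come at the saddle points: a 1,3-dipolar cycloaddition of a nitrile oxide to a thiocarbonyl group, 72 steps: -35.0 kcal/mol, 23%; a 1,3-dipolar cycloaddition of a nitrone to a nitrile, 68 steps: -16.6 kcal/mol, 40%; this step's class, 106 steps: +12.3 kcal/mol, 64%. Eight of ten or more of the steps of this step's class keep within 5 points of its median; allow for as much on a next step of the class. With the geometries unchanged, a better level, ωB97M-V/def2-TZVP, gives this step a barrier of 32.2 kcal/mol and a reaction energy of +19.7 kcal/mol. At ωB97M-V/def2-TZVP the median reaction energy for this step's class would be about +22 kcal/mol in place of +12.3 kcal/mol. At ωB97M-V/def2-TZVP the median reaction energy for the 1,3-dipolar cycloaddition of a nitrile oxide to a thiocarbonyl group would be about -45 kcal/mol in place of -35.0 kcal/mol.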